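At the reactant end of the path stand two molecules, and no bond has started to change. The reaction as drawn is `C[C:2](C)=[S+:3][O-:6].CC[C:8](C(=O)OC)=[CH2:1]>>CC[C@:8]1(C(=O)OC)[O:6][S:3][C:2](C)(C)[CH2:1]1`. On the left, the sulfine has C2 carrying two methyl groups and joined by a double bond to S3; S3 in turn holds O6, and the drawing puts a plus on S3 and a minus on O6. Beside it stands the alkene, in which C8 carries an ethyl group and the ester group and is joined by a double bond to the methylene end C1. The step drawn here, read from left to right, is a 1,3-dipolar cycloaddition of a sulfine (a thiocarbonyl oxide) to an alkene.

What must happen can be read from the two sides of the arrow. The drawn product `CC[C@@:8]1(C(=O)OC)[CH2:1][C:2](C)(C)[S:3][O:6]1` holds a ring of five atoms, running C8, O6, S3, C2, C1 and back to C8. Two new bonds close it: C2-C1 joins the methylene end to the carbon that bears the two methyl groups, and O6-C8 joins the oxygen to the carbon that bears the ethyl and ester groups. C2-S3 drops to a single bond, and C1-C8 drops to a single bond. C8 keeps its ethyl and ester groups, C2 keeps its two methyl groups, and S3 ends up between O6 and C2.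

The opening matter is the shape of the path. Is there a stopping place between its two ends, or a single passage? In the calculation, the path runs in one stage.

Distances and bond orders are what to watch from here on. The bond orders are of Wiberg's kind, in the IAO basis. Energies are given in electronic energy at B3LYP-D3(BJ)/def2-SVP in the gas phase, unless something else is named, and a barrier is counted from the complex of the two partners. This step's numbers are for its exo transition state.

Where along the path does the transition state lie? The transition state lies at 42% of the stretch of the path in which the bonds change. Judged by how far the bond changes have come, the transition state is early.

How high is that transition state? The calculation gives a barrier of 18.4 kcal/mol in electronic energy above the complex of the two partners at B3LYP-D3(BJ)/def2-SVP in the gas phase. Beside that stands a barrier of 25.8 kcal/mol in electronic energy above the complex of the two partners at ωB97M-V/def2-TZVP//B3LYP-D3(BJ)/def2-SVP in the gas phase.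

Do the two new bonds change together or one after the other? C2-C1 is further along than O6-C8 at the transition state. Each bond has its own mark on the path: C2-C1 reaches half of its change at 45% of the stretch of the path in which the bonds change, and O6-C8 reaches half of its change at 62% of that stretch.

Now to the molecule itself: how far apart are C2 and C1, and O6 and C8, on the far side of the transition state? In the calculation, at 49% of the stretch of the path in which the bonds change the electronic energy at B3LYP-D3(BJ)/def2-SVP in the gas phase is 17.6 kcal/mol above the complex of the two partners, with C2-C1 at 2.02 Å (bond order 0.57), O6-C8 at 2.24 Å (0.32).

The ring of C8, O6, S3, C2 and C1 is what to look at next, through the same two bonds. Next, at 97% of that stretch the energy is -14.9 kcal/mol, with C2-C1 at 1.58 Å (bond order 0.96), O6-C8 at 1.64 Å (0.82). At 97% of that stretch the path is not yet at its end: the energy there lies 10.7 kcal/mol above the minimum at the product end of the path. The step has a reaction energy of -25.6 kcal/mol in electronic energy between the minima at the two ends of the path at B3LYP-D3(BJ)/def2-SVP in the gas phase.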